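In `Cl[C:9]([CH:8]=[CH2:1])=[CH2:5].COC(=O)[C:2](Br)=[CH2:6]>>COC(=O)[C@:2]1(Br)[CH2:1][CH:8]=[C:9](Cl)[CH2:5][CH2:6]1`, C1-C2 forms between a methylene end of the diene and the alkene carbon that bears bromine, and C5-C6 forms between the diene's other methylene end and the methylene end of the alkene. C1-C8, C9-C5 and C2-C6 each drops to a single bond, and C8-C9 rises to a double bond. The first molecule is a conjugated diene, a chain of four carbons running C1, C8, C9, C5. Its chlorine atom stands on the inner carbon C9, directly next to the reacting end C5, while the inner carbon C8 next to the reacting end C1 carries a hydrogen atom. The second molecule is an alkene with both substituents on one carbon: C2 carries the bromine atom and a methyl ester group, joined through the ester's carbonyl carbon, and C6 carries hydrogen atoms alone. At the transition state the reacting atoms form a ring of six atoms, and its shape is endo. New in the product is a six-membered carbon ring, in which C2 is a stereocentre bearing bromine and the ester group, and C2 and C9 stand opposite each other.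

As drawn, this reaction is a Diels-Alder reaction; a card (the numbers of one class's reactions, counted together) of that class is counted over 42 such reactions that we have computed ourselves; they all pair a 2-substituted open-chain diene with a 1,1-disubstituted alkene; for each the path counted is the one that puts the dienophile's carbonyl, cyano or nitro group endo (under the diene, towards its two inner carbons) and places the carbon that bears it 1,4 to the diene's substituted carbon on the new ring. Electronic energies throughout, at ωB97M-V/def2-TZVP//B3LYP-D3(BJ)/def2-SVP in the gas phase; barriers are measured from the separated molecules. The card's median barrier is 16.1 kcal/mol, and eight of ten of its barriers lie between 12.9 kcal/mol and 18.7 kcal/mol. How far the median of the others carries as an estimate, the members show: left out in turn and given it, they are missed by 1.8 kcal/mol on the mean; for 60% of them it lies within two kcal/mol. Left out in its turn, this reaction is given 16.1 kcal/mol. Computed for this reaction itself, the barrier is 16.3 kcal/mol. Against the card's middle eight tenths this barrier lies inside the span. At 0.2 kcal/mol too low, the estimate's miss is smaller than the card's mean error of 1.8 kcal/mol. At the saddle point, C1-C2 spans 2.52 Å to 2.87 Å over the card's middle eight tenths, is estimated at 2.70 Å and calculated at 2.64 Å; C5-C6 spans 1.97 Å to 2.08 Å over the card's middle eight tenths, is estimated at 2.02 Å and calculated at 2.02 Å. C1-C2 is the longer of the two forming bonds in the card's estimate and in the calculation alike.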